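The reactant `C[C:5]([O:3][CH2:6][CH3:2])=[O:7]` is an ester. C5 carries a methyl group, the carbonyl oxygen O7 and the single-bonded oxygen O3. O3 is joined to the methylene carbon C6, and C6 to the terminal carbon C2, which bears H2 and no other substituent than hydrogen. The products are `[CH2:2]=[CH2:6]` and `C[C:5](=[O:3])[OH:7]`.

Which bonds must change? H2-O7 forms. H2-C2 breaks, and C6-O3 breaks. C2-C6 rises to a double bond. Within the carboxyl group, O3-C5 rises to a double bond and C5-O7 drops to a single bond. The reacting atoms O7, H2, C2, C6, O3 and C5 form a ring of six at the transition state.

What would one expect from the structures alone? The forecaster reasoned that the hydrogen shift and the carbon-oxygen cleavage should happen in a single cyclic motion with no intermediate. It reasoned that neither the methyl group nor the ethyl group should stabilise charge at C6 or O3. The forecaster thought that O7 would be a weak base and the bond to H2 unactivated, so that the hydrogen transfer should need much stretching. The forecaster argued that loosening C6-O3 would put positive charge on C6 and acidify the neighbouring hydrogen, so it expected C6-O3 to change before H2-O7. The forecaster judged that two strong bonds would be given up against weak compensation, so the barrier should be high. The forecaster assumed that making two fragments from one molecule would cost energy, so the transition state should be late.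

Two conventions are needed for the walk along the path. First, by bond order is meant the Wiberg bond order in the IAO basis. Second, energies are given in electronic energy at B3LYP-D3(BJ)/def2-SVP in the gas phase, unless something else is named, and a barrier is counted from the minimum at the reactant end of the path.

Where do the hydrogen and the leaving oxygen stand in the middle of the stretch? The calculation gives a point there: at 50% of the stretch of the path in which the bonds change the electronic energy at B3LYP-D3(BJ)/def2-SVP in the gas phase is 48.6 kcal/mol above the minimum at the reactant end of the path, with H2-O7 at 1.33 Å (bond order 0.34), H2-C2 at 1.30 Å (0.50), C6-O3 at 1.97 Å (0.43).

Where is the top of the path? According to the calculation, the transition state lies at 52% of the stretch of the path in which the bonds change. For the two breaking bonds at that place, C6-O3 and H2-C2 are about equally far along at the transition state. On the position of the transition state, the blind forecast that the transition state would be late does not hold: judged by how far the bond changes have come, the transition state is central.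

How high is the top? The calculation gives a 48.8 kcal/mol barrier in electronic energy above the minimum at the reactant end of the path at B3LYP-D3(BJ)/def2-SVP in the gas phase. A single-point energy on the same geometry gives a 55.0 kcal/mol barrier in electronic energy above the minimum at the reactant end of the path at M06-2X/def2-TZVP//B3LYP-D3(BJ)/def2-SVP in the gas phase. On the height, the blind forecast of 50.0 kcal/mol for the barrier in electronic energy above the minimum at the reactant end of the path at B3LYP-D3(BJ)/def2-SVP in the gas phase came out 1.2 kcal/mol too high, which counts as a hit.

Do the bonds change one after the other? The calculation locates each midpoint: C6-O3 is half changed at 49% of the stretch of the path in which the bonds change, and H2-C2 is half changed at 51% of that stretch. For the new bond to oxygen, H2-O7 is half changed at 53% of that stretch. On the sequence, the blind forecast that C6-O3 would change before H2-O7 along the path stays open: the calculation does not settle it.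

What remains to look at is the product end, where H2 should be sought on O7 and the distance from C6 to O3 checked. The calculation shows that at 95% of the stretch of the path in which the bonds change the electronic energy at B3LYP-D3(BJ)/def2-SVP in the gas phase is 29.6 kcal/mol above the minimum at the reactant end of the path, with H2-O7 at 0.99 Å (bond order 0.75), H2-C2 at 1.83 Å (0.07), C6-O3 at 2.27 Å (0.06).

Does the path have any pause between its two ends? On its shape, the blind forecast that the path would run in one stage holds: the path runs in one stage.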